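`CC/[N:6]=[C:4](\C)[O:2][C:8](C)=O`

One bond has to be made, N6-C8, and one has to be broken, O2-C8. In the reactant `CC/[N:6]=[C:4](\C)[O:2][C:8](C)=O`, the acetyl carbon C8 is bonded to O2, O2 is bonded to C4, and C4 carries a double bond to N6, which bears the ethyl group. As N6-C8 forms and O2-C8 breaks, C4-O2 rises to a double bond and C4-N6 drops to a single bond. The product `CC[N:6]([C:4](C)=[O:2])[C:8](C)=O` carries both acetyl groups on N6. The saddle point and the minima on both sides were optimised at B3LYP-D3(BJ)/def2-SVP, and every other level in this discussion is a single point on those structures.

How high is the barrier at the level of the optimisation? What does each of the other levels give for it? By how much does each of those values differ from the first?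

What follows is electronic energy at B3LYP-D3(BJ)/def2-SVP in the gas phase wherever nothing else is named, with each barrier counted from the reactant at its lowest located minimum. The acetyl transfer from O2 to N6 meets a barrier in electronic energy above the reactant at its lowest located minimum at B3LYP-D3(BJ)/def2-SVP in the gas phase that comes to 18.1 kcal/mol. The first single-point level keeps the functional of the optimisation and changes the basis set. Here the acetyl transfer has a barrier in electronic energy above the reactant at its lowest located minimum at B3LYP-D3(BJ)/def2-TZVP//B3LYP-D3(BJ)/def2-SVP in the gas phase that comes to 18.1 kcal/mol. A second functional on that basis set comes next. The calculation now assigns the step a barrier in electronic energy above the reactant at its lowest located minimum at PBE0-D3(BJ)/def2-TZVP//B3LYP-D3(BJ)/def2-SVP in the gas phase that comes to 17.4 kcal/mol. The last level brings a third functional on that basis set. With it, the step carries a barrier in electronic energy above the reactant at its lowest located minimum at ωB97X-D/def2-TZVP//B3LYP-D3(BJ)/def2-SVP in the gas phase that comes to 19.6 kcal/mol.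

Now the two ends of the step, with the acetyl group on O2 and on N6. Between them lies a reaction energy in electronic energy between the separate, relaxed molecules of the two sides at B3LYP-D3(BJ)/def2-SVP in the gas phase that comes to -19.5 kcal/mol. The change of basis set brings a reaction energy in electronic energy between the separate, relaxed molecules of the two sides at B3LYP-D3(BJ)/def2-TZVP//B3LYP-D3(BJ)/def2-SVP in the gas phase that comes to -16.7 kcal/mol. The second functional gives a reaction energy in electronic energy between the separate, relaxed molecules of the two sides at PBE0-D3(BJ)/def2-TZVP//B3LYP-D3(BJ)/def2-SVP in the gas phase that comes to -17.5 kcal/mol. The third gives a reaction energy in electronic energy between the separate, relaxed molecules of the two sides at ωB97X-D/def2-TZVP//B3LYP-D3(BJ)/def2-SVP in the gas phase that comes to -17.5 kcal/mol.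

Each barrier can now be set against the one from the optimisation, beginning with the basis set. For that change, going from B3LYP-D3(BJ)/def2-SVP to B3LYP-D3(BJ)/def2-TZVP//B3LYP-D3(BJ)/def2-SVP, in electronic energy in the gas phase, moves the barrier, counted from the reactant at its lowest located minimum, by 0.0 kcal/mol, which counts as about the same. For the second functional, going from B3LYP-D3(BJ)/def2-SVP to PBE0-D3(BJ)/def2-TZVP//B3LYP-D3(BJ)/def2-SVP, in electronic energy in the gas phase, moves the barrier, counted from the reactant at its lowest located minimum, by 0.7 kcal/mol, which counts as about the same. For the third, going from B3LYP-D3(BJ)/def2-SVP to ωB97X-D/def2-TZVP//B3LYP-D3(BJ)/def2-SVP, in electronic energy in the gas phase, raises the barrier, counted from the reactant at its lowest located minimum, by 1.5 kcal/mol.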